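The bonds to be made and broken stand in the drawn reaction `COC(=O)[C:6](/[CH:3]=[N:7]/COC(C)=O)=[N+:2]=[N-:9]>>COC(=O)[c:6]1[cH:3][n:7](COC(C)=O)[n:9][n:2]1`. The step drawn here, read from left to right, is a ring closure of an alpha-diazoimine to a 1,2,3-triazole. One bond forms, N7-N9, between the imine nitrogen and the terminal nitrogen of the diazo group, and the drawing marks no bond as broken. C3-C6 rises to a double bond, and N7-C3 and C6-N2 each drop to a single bond. The reactant is an open chain. Its C6 is the diazo carbon: it bears the methyl ester group and is attached to the diazo unit through N2, with N2 formally positive and N9 formally negative. C3 is the imine carbon, which carries one hydrogen and links C6 to N7. N7 carries an acetoxymethyl group, whose methylene carbon is bonded to the acetate oxygen. The product is a triazole with no formal charges, and its five-membered ring runs through C6, C3, N7, N9 and N2. Neither N2 nor N9 bears a substituent in that ring. Barriers are told in electronic energy, at B3LYP-D3(BJ)/def2-SVP; as its zero a barrier has the reactant at its lowest located minimum; the structures are the gas-phase ones throughout, and a solvent model is laid on them in single-point calculations. The barrier of this step is 9.0 kcal/mol in a conductor-like polarizable continuum model of acetonitrile, 8.3 kcal/mol in the SMD (solvation model based on density) continuum model of acetonitrile: a change of -0.7 kcal/mol. In the class as counted, 92 steps, eight of ten shifts lie from -0.7 kcal/mol to -0.4 kcal/mol, around a median of -0.6 kcal/mol; this step is one of the counted; it lies at the lower edge of that span. As for a further step of this class, take 0.6 kcal/mol off its barrier in the conductor-like model of acetonitrile to estimate the one in the SMD model of acetonitrile; the margin on that is 0.2 kcal/mol, the span's greatest distance from the median; what the margin covers is the shift's spread among the counted steps, not a model's error. Worked through for this step, 9.0 kcal/mol less 0.6 kcal/mol equals 8.4 kcal/mol, beside 8.3 kcal/mol computed in the SMD model of acetonitrile, and that leaves 0.1 kcal/mol, inside the margin; had nothing been taken off, 0.7 kcal/mol would lie between the two.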